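`Cl[C:9]#[N+:7][O-:6].COC[CH:4]=[S:5]>>COC[C@@H:4]1[O:6][N:7]=[C:9](Cl)[S:5]1`

`C=C[C:9]#[N+:7][O-:6].COC[CH:4]=[S:5]>>C=C[C:9]1=[N:7][O:6][C@H:4](COC)[S:5]1`

One class holds both reactions shown: taken from left to right as drawn, either one is a 1,3-dipolar cycloaddition of a nitrile oxide to a thiocarbonyl group.

Both the chloro member and the vinyl member have the same thiocarbonyl compound on the left-hand side: C4 carries a methoxymethyl group and a hydrogen atom and is double-bonded to S5. Beside it stands a nitrile oxide, the chain C9, N7, O6, with a positive formal charge on N7 and a negative one on O6. The right-hand side of each reaction is a single molecule with no formal charges, built on a ring of five atoms: C4, O6, N7, C9 and S5. This ring has two bonds that the left-hand side lacks: C9-S5 forms, and O6-C4 forms. S5-C4 drops to a single bond. C9-N7, triple on the left-hand side, is double on the right-hand side. The one group that is changed is the substituent on C9: a chlorine atom in the chloro member, a vinyl group in the vinyl member. On the left-hand side this group sits on C9, the end of the nitrile oxide chain and an atom whose bonds change. On the right-hand side it sits on the same atom, now a ring atom bonded to S5 and N7.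

The four reaction energies are computed at B3LYP-D3(BJ)/def2-SVP for the gas phase; reactants and products keep the structures optimised at B3LYP-D3(BJ)/def2-SVP, where their harmonic frequencies are computed as well; both reaction energies are defined alike: the difference between the separate, relaxed molecules of the two sides, with the left-hand side subtracted; lower means further towards the negative; at 1.0 kcal/mol or less apart, two reaction energies are too close to call; in the free energies the temperature is 298.15 K and each molecule is an ideal gas at 1 atm; a product that is one molecule has less free motion than the two reactants had, and only the free energy counts that loss of entropy.

The chloro member has a reaction energy of -51.3 kcal/mol in electronic energy, the vinyl member one of -44.1 kcal/mol; the chloro member's reaction energy is the lower of the two, by 7.2 kcal/mol.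

The reaction energies in free energy are -33.3 kcal/mol (the chloro member) and -26.8 kcal/mol (the vinyl member); the difference comes to 6.5 kcal/mol, and the lower value belongs to the chloro member.

Subtracting the chloro member's reaction energy from the vinyl member's gives the energy of a formal exchange: the vinyl member's reaction forwards, the chloro member's backwards.

From electronic energy to free energy, +18.0 kcal/mol is the shift of the chloro member's reaction energy and +17.3 kcal/mol that of the vinyl member's; the difference was +7.2 kcal/mol and becomes +6.5 kcal/mol: a change of 0.7 kcal/mol.

Within the class (83 counted pairs from 59 reactions), by size, reaction energies shift by 16.4 kcal/mol in the median and differences change by 0.8 kcal/mol; eight in ten differences change by no more than 1.0 kcal/mol; a lower member can be named in electronic energy in 55 pairs: in free energy the same member is lower in 53, the other in none, and the call is too close in 2; this pair was itself counted.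

For one more pair from the class, estimate the difference in free energy by the one in electronic energy; eight times out of ten the two lie within 1.0 kcal/mol; in 53 of the 55 ranked pairs the lower member stays the same; for a single reaction energy the median shift is 16.4 kcal/mol, two times the difference's 0.8 kcal/mol or more; the accuracy of the harmonic treatment is not what these counts test.

This pair's own difference changes by 0.7 kcal/mol between the two settings, within the rule's 1.0 kcal/mol; the ranking is the same both times: the chloro member lies lower in electronic energy and in free energy.

How often such an estimate holds was counted on some computed cases of the class; for further cases it may hold less often.

On the same geometries the more reliable ωB97M-V/def2-TZVP gives electronic reaction energies of -58.8 kcal/mol for the chloro member and -50.9 kcal/mol for the vinyl member.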